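Which bonds change in the step `[N-:3]=[N+:2]=[O:8].CO[C:4]1=[CH:9]CCCC1>>CO[C@:4]12CCCC[C@H:9]1[O:8][N:2]=[N:3]2`, and how high is its barrier?

At the transition state the reacting atoms form a ring of five atoms: N3, N2, O8, C9 and C4. Three of these atoms come from `[N-:3]=[N+:2]=[O:8]`, a chain in which N3 is the end with the formal negative charge, N2 is the middle atom with the formal positive charge, and O8 is the other end. Both links of this chain are drawn as double bonds. The remaining two atoms come from `CO[C:4]1=[CH:9]CCCC1`, a ring of six carbons with one double bond. C4 and C9 are the carbons of that double bond. C4 carries the methoxy group, and C9 carries one hydrogen.

The step is therefore a cycloaddition: each end of the chain meets one carbon of the double bond. O8 meets C9, the carbon with the hydrogen, and N3 meets C4, the carbon with the methoxy group. O8-C9 forms. N3-C4 forms. These are the two new bonds of the step. C9-C4 drops to a single bond, and O8-N2 drops to a single bond. N3-N2 is drawn as a double bond on both sides of the arrow. The formal charges on N3 and N2 are gone in the product `CO[C@:4]12CCCC[C@H:9]1[O:8][N:2]=[N:3]2`, which is drawn neutral. In that product C4 is bonded to the methoxy oxygen, N3, C9 and a methylene of the old carbon ring, while C9 is bonded to O8, C4, its hydrogen and another methylene. The two rings of the product share C9-C4.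

What remains to be answered is the height of the barrier.

Each number in a solvent rests on single points at the gas-phase geometries, in electronic energy at B3LYP-D3(BJ)/def2-SVP, and is set against the gas phase; the barrier is counted from the complex of the two partners; up to 0.5 kcal/mol counts as about the same.

For this ring closure the calculation gives a barrier of 33.0 kcal/mol in the gas phase.

In acetonitrile the conductor-like model lowers the barrier by 1.9 kcal/mol and SMD lowers it by 2.6 kcal/mol.

In toluene the conductor-like model lowers the barrier by 1.0 kcal/mol and SMD lowers it by 1.1 kcal/mol.

Of the two solvents in the conductor-like model, acetonitrile gives the lower barrier, by 0.9 kcal/mol.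

By charge is meant the IAO charge.

The labelled atoms are N3, N2 and O8 of the chain and C4 and C9 of the carbon ring, and at them O8-C9 forms, N3-C4 forms, O8-N2 drops to a single bond, C9-C4 drops to a single bond, and N3-N2 is drawn double on both sides.

Signs aside, the labelled atoms bear 0.31 e less charge at the transition state than at the reactant end of the path.

In every 100 steps computed alike whose labelled atoms bear over 0.10 e less charge, signs aside, at the transition state, acetonitrile in the conductor-like model lowers the barrier in 31, raises it in 34 and leaves it about the same in 35: this step belongs to the 31 with the lower barrier; in SMD acetonitrile lowers this step's barrier.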